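Here is the step on the board, as drawn: `CC(C)[C:5](=[CH2:4])[CH2:3][N+:1](C)(C)[O-:8]>>CC(C)[C:5]([CH2:4][O:8][N:1](C)C)=[CH2:3]`. The forecaster thought that the oxygen would attack the far end of its own allyl group and that the near carbon-nitrogen bond would let go in the same motion. As drawn, from left to right, this step is a [2,3]-Meisenheimer rearrangement of an allylic amine oxide.

Let us read the drawing slowly. On the left, N1 carries two methyl groups, O8 and C3, with a formal plus on nitrogen and a formal minus on oxygen. C3 is bonded to C5, which bears the isopropyl group and is double bonded to the terminal carbon C4. On the right, C4 is bonded to O8 and O8 to N1, the double bond joins C5 and C3, and no formal charge remains. So C4-O8 forms and C3-N1 breaks, C4-C5 drops to a single bond, and C5-C3 rises to a double bond.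

The forecaster reasoned that relaxation into a neutral product should make the step clearly exothermic. It expected that release to keep the barrier in check. It judged that the isopropyl group on the central allyl carbon would matter only modestly. The two methyl groups on N1 should not hinder the compact cyclic array. The forecaster guessed a value for the barrier from this. It expected C3-N1 to be clearly stretched at the transition state and C4-O8 to be still long. The forecaster reasoned that bond breaking and bond making should be comparably advanced, and it concluded that the transition state would be central.

Now we turn to the calculation, and what follows is electronic energy at ωB97M-V/def2-TZVP on geometries from B3LYP-D3(BJ)/def2-SVP in the gas phase, with each barrier counted from the minimum at the reactant end of the path, wherever nothing else is named. The path runs in one stage. The height of that path comes out as a barrier of 19.1 kcal/mol in electronic energy above the minimum at the reactant end of the path at ωB97M-V/def2-TZVP//B3LYP-D3(BJ)/def2-SVP in the gas phase. The blind forecast of 24.0 kcal/mol for the barrier in electronic energy above the minimum at the reactant end of the path at ωB97M-V/def2-TZVP//B3LYP-D3(BJ)/def2-SVP in the gas phase lies 4.9 kcal/mol over the calculated value.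

Now the geometry around N1 and C3. The calculation starts us with C3-N1 at 1.55 Å at the reactant end of the path. The optimised structure then has C3-N1 at 2.18 Å at the transition state. The forecast of 2.12 Å for C3-N1 is 0.06 Å shorter than the calculated value and counts as a hit.

The oxygen and the terminal carbon are the other place to look, and the computed structure there has C4-O8 at 2.20 Å. The forecast of 2.02 Å for C4-O8 is 0.18 Å shorter than the calculated value. The same pair of atoms ends the path with C4-O8 at 1.42 Å at the product end of the path.

How far have the bonds come at the saddle point? To answer, we need a measure, and by bond order is meant the Wiberg bond order in the IAO basis, by charge the IAO charge, at B3LYP-D3(BJ)/def2-SVP. The two drawn bonds stand at a bond order of 0.30 for C4-O8 at the transition state and a bond order of 0.34 for C3-N1. We write beside them, for the carbon frame, a bond order of 1.40 for C5-C3 and a bond order of 1.52 for C4-C5. On the oxygen we note -0.71 e on O8 at the reactant end of the path and then -0.47 e on O8 at the transition state. The nitrogen has 0.28 e on N1 at the reactant end of the path and then 0.16 e on N1 at the transition state. The calculation also assigns a synchronicity of 0.68 at the transition state. C4-O8 has made 31% of its change in bond order at the transition state, and C3-N1 has made 61% of its change in bond order. So bond breaking runs ahead of bond making, where the forecaster had expected the two to be comparably advanced. The two forming and breaking bonds have made 46% of their change in bond order on average. The blind forecast that the transition state would be central holds: the transition state is central.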